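Notes to self: what "the barrier" means for this one.

Start with the groups around the reacting atoms in the drawing: `CS[C:9](=[S:2])[O:5][c:3]1ccccc1C(C)=O>>CS[C:9]([S:2][c:3]1ccccc1C(C)=O)=[O:5]`. On the left, C9 carries a methylthio group, a double bond to S2 and a single bond to O5. O5 links C9 to C3, a carbon of a benzene ring. The ring carbon next to C3 bears an acetyl group. On the right, S2 has taken the place of O5 on C3. So C3-S2 forms and C3-O5 breaks. In the same step, O5-C9 rises to a double bond and C9-S2 drops to a single bond. The step drawn here, read from left to right, is a 1,3 shift of an aryl group from oxygen to sulfur in O-aryl thiono compounds.

How high is the saddle point of this shift? Which of the possible numbers do I quote when someone asks for the barrier? From which minimum is it counted?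

First the ground rule: unless something else is named, an energy here is an electronic energy at ωB97M-V/def2-TZVP on geometries from B3LYP-D3(BJ)/def2-SVP in the gas phase and a barrier is counted from the reactant at its lowest located minimum. The shift then has a 39.4 kcal/mol barrier at ωB97M-V/def2-TZVP//B3LYP-D3(BJ)/def2-SVP in the gas phase, in electronic energy, above the reactant at its lowest located minimum.

Now the kinds of energy, one at a time, starting from that bare electronic value. Next in line comes a 37.7 kcal/mol barrier at ωB97M-V/def2-TZVP//B3LYP-D3(BJ)/def2-SVP in the gas phase, in electronic energy with zero-point energy, above the reactant at its lowest located minimum. The enthalpy of activation is the enthalpy difference between the saddle point and the reactant, the heat taken up in reaching the saddle point at constant pressure. Its value for this shift is a 37.7 kcal/mol barrier at ωB97M-V/def2-TZVP//B3LYP-D3(BJ)/def2-SVP in the gas phase, in enthalpy, above the reactant at its lowest located minimum. Then comes a 38.1 kcal/mol barrier at ωB97M-V/def2-TZVP//B3LYP-D3(BJ)/def2-SVP in the gas phase, in free energy (harmonic, 1 atm), above the reactant at its lowest located minimum. The treatment of the low modes is the next switch, and here the calculation has a 37.8 kcal/mol barrier at ωB97M-V/def2-TZVP//B3LYP-D3(BJ)/def2-SVP in the gas phase, in free energy (low modes after Grimme, 1 atm), above the reactant at its lowest located minimum. The standard state is the final switch, with a 38.1 kcal/mol barrier at ωB97M-V/def2-TZVP//B3LYP-D3(BJ)/def2-SVP in the gas phase, in free energy (harmonic, 1 M), above the reactant at its lowest located minimum and a 37.8 kcal/mol barrier at ωB97M-V/def2-TZVP//B3LYP-D3(BJ)/def2-SVP in the gas phase, in free energy (low modes after Grimme, 1 M), above the reactant at its lowest located minimum.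

Where does the count start? There is one reactant here, a single molecule. The reactant end of the path has a minimum of its own, and it is a starting point in its own right. From there the climb comes out as a 39.4 kcal/mol barrier at ωB97M-V/def2-TZVP//B3LYP-D3(BJ)/def2-SVP in the gas phase, in electronic energy, above the minimum at the reactant end of the path.

Now where the step leads: the aryl group ends up on S2, and C9 keeps the methylthio group. The step has a -11.3 kcal/mol reaction energy at ωB97M-V/def2-TZVP//B3LYP-D3(BJ)/def2-SVP in the gas phase, in electronic energy, between the minima at the two ends of the path. The path shows a -9.6 kcal/mol reaction energy at B3LYP-D3(BJ)/def2-SVP in the gas phase, in electronic energy, between the minima at the two ends of the path.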